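Which number is meant when someone quotes the barrier of this step?

Start with the drawing, `COC(=O)[c:3]1c(=O)o[cH:2][cH:7][cH:6]1.C/[CH:1]=[CH:8]/C=O>>COC(=O)[C@:3]12C(=O)O[C@H:2]([CH:7]=[CH:6]1)[C@@H:8](C=O)[C@@H:1]2C`, and look at what sits on the reacting atoms. In the ring of the first molecule, C3 carries the ester group and stands next to the lactone carbonyl carbon, while C2 is bonded to the ring oxygen. C6 and C7 link these two atoms on the other side of the ring. In the second molecule, C8 carries the aldehyde group and C1 carries the methyl group.

The step drawn here, read from left to right, is a Diels-Alder reaction of a 2-pyrone with an alkene.

Two new bonds form, C3-C1 and C2-C8. C1-C8 drops to a single bond, and C6-C7 rises to a double bond.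

The forecaster reasoned that the lactone carbonyl and the ester group make the diene part of the pyrone electron-poor, and that the aldehyde group does the same to its partner. It reasoned that neither partner clearly donates, so the orbital gap should be wider than in a polarity-matched pair. The ring oxygen on C2 was thought to help. For the energy of the whole step, the forecaster reasoned that two sigma bonds replacing two pi bonds should pay well. It also expected a cost from the stabilization lost by the pyrone ring and from the conjugation lost at the aldehyde and the ester. The forecaster concluded that the step should release energy on balance.

One convention comes next: the level is ωB97M-V/def2-TZVP//B3LYP-D3(BJ)/def2-SVP in the gas phase and the energies are given in electronic energy, unless something else is named; a barrier is counted from the separated molecules. The calculation gives this step a barrier of 18.4 kcal/mol in electronic energy above the separated molecules at ωB97M-V/def2-TZVP//B3LYP-D3(BJ)/def2-SVP in the gas phase. The blind forecast of 27.0 kcal/mol for the barrier in electronic energy above the separated molecules at ωB97M-V/def2-TZVP//B3LYP-D3(BJ)/def2-SVP in the gas phase was 8.6 kcal/mol too high.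

Now ask where the count starts. The same saddle point also carries a barrier of 25.7 kcal/mol in electronic energy above the complex of the two partners at ωB97M-V/def2-TZVP//B3LYP-D3(BJ)/def2-SVP in the gas phase. The two zeros also stand apart at the level that supplied the geometries. Counted from the complex of the two partners the barrier in electronic energy at B3LYP-D3(BJ)/def2-SVP in the gas phase is 9.2 kcal/mol higher than counted from the separated molecules. Keep basis-set superposition in mind: with a double-zeta basis, partners that sit close use each other's basis functions, so the complex and the saddle point both come out a few kcal/mol too low relative to the separated molecules.

Now hold the structures still and change the method. In one view, keeping the structures of the saddle point and of the minima on both sides as B3LYP-D3(BJ)/def2-SVP gave them, the barrier in electronic energy above the separated molecules in the gas phase is 14.9 kcal/mol at B3LYP-D3(BJ)/def2-SVP, 28.2 kcal/mol at B3LYP/6-31G(d), 15.5 kcal/mol at M06-2X/6-311+G(d,p), 18.4 kcal/mol at M06-2X/def2-TZVP and 18.4 kcal/mol at ωB97M-V/def2-TZVP. Each entry can then be set against the level of the geometries. First, in electronic energy in the gas phase, the change from B3LYP-D3(BJ)/def2-SVP to B3LYP/6-31G(d)//B3LYP-D3(BJ)/def2-SVP raises the barrier, counted from the separated molecules, by 13.3 kcal/mol. Next, in electronic energy in the gas phase, the change from B3LYP-D3(BJ)/def2-SVP to M06-2X/6-311+G(d,p)//B3LYP-D3(BJ)/def2-SVP moves the barrier, counted from the separated molecules, by 0.6 kcal/mol, which counts as about the same. Then, in electronic energy in the gas phase, the change from B3LYP-D3(BJ)/def2-SVP to M06-2X/def2-TZVP//B3LYP-D3(BJ)/def2-SVP raises the barrier, counted from the separated molecules, by 3.5 kcal/mol.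

The surroundings can change as well, through four continuum models. For the first solvent, going from the gas phase to a conductor-like polarizable continuum model of acetonitrile at B3LYP-D3(BJ)/def2-SVP, in electronic energy, raises the barrier, counted from the separated molecules, by 1.5 kcal/mol. The second model of that solvent adds this: going from the gas phase to the SMD (solvation model based on density) continuum model of acetonitrile at B3LYP-D3(BJ)/def2-SVP, in electronic energy, moves the barrier, counted from the separated molecules, by 0.9 kcal/mol, which counts as about the same. For the other solvent, going from the gas phase to a conductor-like polarizable continuum model of toluene at B3LYP-D3(BJ)/def2-SVP, in electronic energy, moves the barrier, counted from the separated molecules, by 0.8 kcal/mol, which counts as about the same. Its second model completes the set: going from the gas phase to the SMD (solvation model based on density) continuum model of toluene at B3LYP-D3(BJ)/def2-SVP, in electronic energy, raises the barrier, counted from the separated molecules, by 1.1 kcal/mol.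

Where does the step lead? The path closes with a reaction energy in electronic energy between the minima at the two ends of the path at ωB97M-V/def2-TZVP//B3LYP-D3(BJ)/def2-SVP in the gas phase that comes to -19.0 kcal/mol. The step also has a reaction energy in electronic energy between the minima at the two ends of the path at B3LYP-D3(BJ)/def2-SVP in the gas phase that comes to -10.3 kcal/mol. The calculation adds a reaction energy in electronic energy between the separate, relaxed molecules of the two sides at ωB97M-V/def2-TZVP//B3LYP-D3(BJ)/def2-SVP in the gas phase that comes to -27.0 kcal/mol. The blind forecast of -18.0 kcal/mol for the reaction energy in electronic energy between the separate, relaxed molecules of the two sides at ωB97M-V/def2-TZVP//B3LYP-D3(BJ)/def2-SVP in the gas phase was 9.0 kcal/mol too high.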